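`[OH:4][CH2:12][C:10](=[O:15])[CH:11]=[C:14]=[O:2]>>[O:4]=[CH2:12].[OH:15][c:10]1[c:14](=[O:2])[cH:11]1` is the first reaction, and I start with what each labelled atom is in the starting material `[OH:4][CH2:12][C:10](=[O:15])[CH:11]=[C:14]=[O:2]`. H4 is the hydrogen of a hydroxyl group and O4 is the oxygen that carries it. C12 is the methylene carbon that bears that hydroxyl group. C10 is a ketone carbon and O15 is its oxygen. C11 is a carbon with one hydrogen, placed between the ketone and a ketene. C14 is the central carbon of that ketene and O2 is its terminal oxygen. The molecule is an open chain with three functional groups in a row: a primary alcohol, a ketone and a ketene.

Two bonds form here and two break. O15-H4 forms, which puts the hydrogen on what was the ketone oxygen, and O4-H4 breaks. C10-C14 forms, joining the ketone carbon to the ketene carbon, and C12-C10 breaks, which frees the methylene carbon from the chain. C12-O4 rises to a double bond and C10-O15 drops to a single bond. The products are `[O:4]=[CH2:12]` and `[OH:15][c:10]1[c:14](=[O:2])[cH:11]1`. One is formaldehyde, made of the old alcohol end. The other is a three-membered carbon ring that carries a carbonyl group and a hydroxyl group. Its ring atoms are C10, C14 and C11; O2 stays the carbonyl oxygen on C14, and O15 with H4 is the new hydroxyl group on C10.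

`O=C1N2C[C@@H:1]2[CH2:5][NH:3]1>>[O-]C(=[N+]1C[CH2:1]1)[NH+:3]=[CH-:5]` is the second reaction, and its starting material is `O=C1N2C[C@@H:1]2[CH2:5][NH:3]1`. This is a bicyclic urea: a five-membered ring and a three-membered ring share one carbon-nitrogen bond, and the carbonyl group is flanked by two nitrogens. C1 is the carbon at the ring fusion; it carries one hydrogen and is bonded to the ring nitrogen, to the methylene carbon of the small ring and to C5. C5 is the methylene carbon of the large ring, between C1 and N3, and H5 is one of its two hydrogens. N3 is the urea nitrogen that still has a hydrogen.

One bond forms and two break. C1-H5 forms and C5-H5 breaks: the hydrogen moves from one carbon to its neighbour. C5-C1 breaks, and with it the large ring opens. N3-C5 rises to a double bond. The product `[O-]C(=[N+]1C[CH2:1]1)[NH+:3]=[CH-:5]` keeps the small ring, in which C1 is now a methylene carbon. C5 ends as a chain terminus with one hydrogen and a formal negative charge, doubly bonded to N3, which has a formal positive charge. Away from the named atoms, the carbonyl oxygen is drawn with a negative charge and the small-ring nitrogen with a positive charge and a double bond to the central carbon. Four formal charges stand in a product whose starting material has none.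

Set next to each other, the two share some features. Each starts from a single neutral molecule with a carbonyl group. Each moves one hydrogen from one atom to another and cuts one carbon-carbon bond in the same step. A three-membered ring is present at the end of both. The differences are many. In the first reaction the hydrogen travels from oxygen to oxygen, in the second from carbon to the neighbouring carbon. The first reaction builds its small ring from an open chain; the second reaction has its small ring from the start and opens the other ring. The first reaction has no nitrogen, the second has two. The products of the first reaction are drawn without charges, the product of the second with four.

In terms of molecule count and hydrogen, the first reaction turns one molecule into two, the second reaction one into one; in both a hydrogen is among the atoms whose bonds form or break. How high is each barrier, and what happens to it on the way from electronic energy to free energy?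

All barriers here stand at ωB97M-V/def2-TZVP on geometries from B3LYP-D3(BJ)/def2-SVP in the gas phase; each barrier is counted from the minimum at the reactant end of the path. The frequencies at B3LYP-D3(BJ)/def2-SVP give the zero-point and thermal terms; the temperature is 298.15 K. The first reaction's barrier in kcal/mol: electronic energy 96.2; with zero-point energy 92.4; enthalpy 92.6; free energy (harmonic, 1 atm) 92.3; free energy (low modes after Grimme, 1 M) 92.2. The barrier of the second reaction, kind by kind, in kcal/mol: 99.9 (electronic energy), 95.0 (with zero-point energy), 95.2 (enthalpy), 94.7 (free energy, harmonic, 1 atm), 94.8 (free energy, low modes after Grimme, 1 M).

What does zero-point energy do to each? In the calculation, zero-point energy shifts the second reaction's barrier by -4.9 kcal/mol and the first reaction's by -3.8 kcal/mol; 1.1 kcal/mol lies between the two steps, and the lower one is the second reaction's. The next step to look at is the one from enthalpy to free energy. Going from enthalpy to free energy (harmonic, 1 atm) moves the first reaction's barrier by -0.3 kcal/mol and the second's by -0.5 kcal/mol: about the same step in both. How do the two zero-point steps stand among other computed reactions of their own type? Among the 1,588 computed reactions in which one molecule ends as more the zero-point step has a median of -4.2 kcal/mol and its first and last tenth at -6.1 kcal/mol and -2.3 kcal/mol: the first reaction's, -3.8 kcal/mol, lies between these two tenths. Among the 5,363 computed reactions in which one molecule stays one the zero-point step has a median of -2.2 kcal/mol and its first and last tenth at -3.9 kcal/mol and -0.9 kcal/mol: the second reaction's, -4.9 kcal/mol, lies below the first. The last kind of energy also changes the standard state. A move of the standard state from 1 atm to 1 M changes neither free-energy barrier: one species goes in and one saddle point comes out in each reaction. Which barrier stands above the other, at the start and at the end of the series? By the computed numbers, the second reaction's barrier is the higher in both: by 3.7 kcal/mol in electronic energy and by 2.6 kcal/mol in free energy (low modes after Grimme, 1 M), a gap narrower by 1.1 kcal/mol. Does the pair go the way pairs of this kind usually go in the zero-point step? Here the zero-point step is not the lower for the reaction whose molecule ends as more: against the run of pairs of this kind, of which 73 in 100 show it.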